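`c1ccc([C:4]#[N+:9][CH2-:8])cc1.Fc1cccc([C:3]#[CH:7])c1`

Two bonds have to be made, C4-C3 and C8-C7, and I write the whole change out: `c1ccc([C:4]#[N+:9][CH2-:8])cc1.Fc1cccc([C:3]#[CH:7])c1>>Fc1cccc([C:3]2=[CH:7][CH2:8][N:9]=[C:4]2c2ccccc2)c1`. I start on the left. One partner is `[CH2-:8][N+:9]#[C:4]c1ccccc1`. C4 carries the phenyl ring and is triple-bonded to N9, which bears the formal plus charge. N9 is joined to C8, a methylene end with the formal minus charge. The other partner is `[CH:7]#[C:3]c1cccc(F)c1`. C3 carries the fluorophenyl ring, C7 carries the hydrogen, and a triple bond joins the two.

Now the right side. The product `Fc1cccc([C:3]2=[CH:7][CH2:8][N:9]=[C:4]2c2ccccc2)c1` has a five-membered ring. I walk round it: C3, C7, C8, N9, C4, and back to C3. Three of these atoms come from one partner, C4, N9 and C8, and two from the other, C3 and C7. C3-C7 is drawn double there and triple on the left. N9 is drawn double to C4. I am settled on that reading of the drawing.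

The step drawn here, read from left to right, is a 1,3-dipolar cycloaddition of a nitrile ylide to an alkyne.

I fix my terms now. Energies are given in electronic energy at B3LYP-D3(BJ)/def2-SVP in the gas phase, unless something else is named, and a barrier is counted from the complex of the two partners. By bond order is meant the Wiberg bond order in the IAO basis, by charge the IAO charge.

Two things are open, and I take them one at a time. Where does the transition state lie? The transition state comes at 24% of the stretch of the path in which the bonds change.

I keep my eye on the atoms C4, C3, C8 and C7 there. At 24% of the stretch of the path in which the bonds change the electronic energy at B3LYP-D3(BJ)/def2-SVP in the gas phase is 11.4 kcal/mol above the complex of the two partners, with C4-C3 at 2.60 Å (bond order 0.12), C8-C7 at 2.38 Å (0.25).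

For the climb the calculation gives a barrier of 11.4 kcal/mol in electronic energy above the complex of the two partners at B3LYP-D3(BJ)/def2-SVP in the gas phase. Beside it stands a barrier of 14.5 kcal/mol in electronic energy above the complex of the two partners at ωB97M-V/def2-TZVP//B3LYP-D3(BJ)/def2-SVP in the gas phase.

How much of their change in bond order have the two forming bonds made at the transition state? The two forming bonds have made 18% of their change in bond order at the transition state, on average: by that measure (under 40% early, over 60% late) it is early; where it lies on the way, in per cent of the stretch, is another measure.

Now the second thing. Do C4-C3 and C8-C7 change together, or one after the other? Along the path C4-C3 lags behind C8-C7.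

At which place in the stretch is each of them half changed? C8-C7 is half changed at 41% of the stretch of the path in which the bonds change, and C4-C3 is half changed at 64% of that stretch.

The path runs in one stage.

I go on and look at C4-C3 and C8-C7 once more.

At 96% of the stretch of the path in which the bonds change the electronic energy at B3LYP-D3(BJ)/def2-SVP in the gas phase is 60.7 kcal/mol below the complex of the two partners, with C4-C3 at 1.67 Å (bond order 0.93), C8-C7 at 1.53 Å (1.01).

At 96% of that stretch the path is not yet at its end: the energy there lies 21.7 kcal/mol above the minimum at the product end of the path. The step as a whole has a reaction energy of -82.4 kcal/mol in electronic energy between the minima at the two ends of the path at B3LYP-D3(BJ)/def2-SVP in the gas phase.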